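The same starting structure, `CC[C@:7]1(C2OCCO2)[CH2:9][C:3](=O)[O:1]1`, can lose either of two small molecules, and what differs between the paths is the pair of ring bonds that breaks. The four-membered ring consists of C7, C9, C3 and O1. C7 carries an ethyl group and a five-membered ring with two oxygen atoms, C9 is a methylene carbon, and C3 carries a carbonyl oxygen. Each path breaks two opposite bonds of this ring. In the loss of a ketene, `CC[C@:7]1(C2OCCO2)[CH2:9][C:3](=O)[O:1]1>>CC[C:7](C1OCCO1)=[O:1].O=[C:3]=[CH2:9]`, C9-C7 and O1-C3 break. C9-C3 rises to a double bond, and C7-O1 rises to a double bond. The fragment with C7 and O1 keeps the ethyl group and the oxygen-bearing ring and leaves as the ketone `CCC(=O)C1OCCO1`, while C9 and C3 depart with the carbonyl oxygen as `C=C=O`. In the loss of carbon dioxide, `CC[C@@:7]1(C2OCCO2)[CH2:9][C:3](=O)[O:1]1>>CC[C:7](C1OCCO1)=[CH2:9].O=[C:3]=[O:1]`, C9-C3 and C7-O1 break. C9-C7 rises to a double bond, and O1-C3 rises to a double bond. Here C7 and C9 stay in one fragment, the alkene `C=C(CC)C1OCCO1`, and C3 departs with O1 and the carbonyl oxygen as `O=C=O`. The reactants drawn for the two paths are mirror images, but either enantiomer can take either path.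

For the bonds of these two paths, the bond orders are of Wiberg's kind, in the IAO basis, at B3LYP-D3(BJ)/def2-SVP. How far has each breaking bond come at each transition state? How high does each saddle point stand above the reactant? And which features set the two saddle points apart?

Take the pair C9-C7 and O1-C3. In the optimised saddle point, C9-C7 stands at 69% of its change in bond order at the transition state of the loss of a ketene path, and O1-C3 stands at 51% of its change in bond order. The opposite pair, C9-C3 and C7-O1, comes next. For this pair, C9-C3 stands at 39% of its change in bond order at the transition state of the loss of carbon dioxide path, and C7-O1 stands at 82% of its change in bond order.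

How high are the two saddle points? Energies are given in electronic energy at ωB97M-V/def2-TZVP//B3LYP-D3(BJ)/def2-SVP in the gas phase, unless something else is named, and a barrier is counted from the reactant at its lowest located minimum. Set side by side, from the loss of a ketene path to the loss of carbon dioxide path the barrier in electronic energy above the reactant at its lowest located minimum at ωB97M-V/def2-TZVP//B3LYP-D3(BJ)/def2-SVP in the gas phase goes down by 18.7 kcal/mol, from 58.7 kcal/mol to 40.0 kcal/mol. With both barriers in hand, the loss of carbon dioxide path is favoured over the loss of a ketene path, of the paths computed.

Each path ends in two separate molecules, a ketone with a ketene or an alkene with carbon dioxide. Comparing these two ends, the reaction energy in electronic energy between the separate, relaxed molecules of the two sides at ωB97M-V/def2-TZVP//B3LYP-D3(BJ)/def2-SVP in the gas phase on the loss of a ketene path, 32.9 kcal/mol, is higher than that on the loss of carbon dioxide path, -3.1 kcal/mol.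

What sets the two transition states apart? Start with the overall progress of each breaking pair: the mean share of their change in bond order that the two breaking bonds have made at the transition state of the loss of a ketene path, 60%, and that at the transition state of the loss of carbon dioxide path, 61%, are about the same. Where do the saddle points stand along their paths? The transition state is late in both paths. How evenly do the two bonds of each pair move? The synchronicity at the transition state of the loss of carbon dioxide path, 0.64, is smaller than that at the transition state of the loss of a ketene path, 0.86. Which bond has moved further in the pair broken on the way to carbon dioxide? C7-O1 is further along than C9-C3 at the transition state of the loss of carbon dioxide path.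

Another pair of barriers comes from the method behind the optimised structures. The barrier in electronic energy above the reactant at its lowest located minimum at B3LYP-D3(BJ)/def2-SVP in the gas phase on the loss of carbon dioxide path, 35.1 kcal/mol, is lower than that on the loss of a ketene path, 54.7 kcal/mol.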